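`CO[C:5](=[O:8])[CH-:3][N+:6]#[C:7]C#N`

Notes to self, reading the drawing. An ester group sits next to the carbanion carbon C3: C5 is its carbonyl carbon, O8 its carbonyl oxygen, and a methoxy group hangs on C5. A cyano group sits on C7. The step as drawn: `CO[C:5](=[O:8])[CH-:3][N+:6]#[C:7]C#N>>CO[c:5]1[o:8][c:7](C#N)[n:6][cH:3]1`. The step drawn here, read from left to right, is a ring closure of a C-acyl nitrile ylide to an oxazole. On the left, `CO[C:5](=[O:8])[CH-:3][N+:6]#[C:7]C#N` is an open chain with a formal minus charge on C3, which bears one hydrogen, and a formal plus charge on N6, which is joined to C7 by a triple bond. On the right, `CO[c:5]1[cH:3][n:6][c:7](C#N)[o:8]1` is a neutral molecule built around a five-membered ring. The ring reads O8, C7, N6, C3, C5. The new bond on the product side is C7-O8, and it closes the ring; the drawing shows no bond breaking. In the Kekulé form of the product, C3-C5 rises to a double bond and C5-O8 drops to a single bond. C7-N6 is drawn triple on the left and double in that form. Both formal charges are gone on the right. In this class one molecule becomes another; a single level serves throughout, B3LYP-D3(BJ)/def2-SVP in the gas phase, for geometries and harmonic frequencies too; a reaction energy here is the product side's energy less the reactant side's, taken between the reactant and the product, each at its lowest located minimum; for the free energies every species is an ideal gas at 1 atm and 298.15 K; the entropy term is minus the temperature times the change of entropy, product side less reactant side, a plus sign for entropy lost. In electronic energy the reaction energy is -22.8 kcal/mol, in free energy -19.7 kcal/mol: this step's correction comes to +3.1 kcal/mol. Zero-point energy and thermal enthalpy give +0.9 kcal/mol of the correction, the entropy term +2.2 kcal/mol. Class aside, over 17,607 computed steps in which one molecule becomes another, none larger than 26 non-hydrogen atoms, +0.1 kcal/mol is the median correction, and from -1.6 kcal/mol to +3.1 kcal/mol lie four in five; for any such step of a class not counted here the rule by the count of molecules lets the electronic reaction energy stand as the estimate; margin 3.0 kcal/mol. For the 54 steps counted in this class alone the correction has a median of +4.0 kcal/mol and spans +2.9 kcal/mol to +4.7 kcal/mol in four cases of five; this step lies inside that range. The class's rule gives a further step's reaction energy in free energy as its electronic reaction energy plus 4.0 kcal/mol, and its margin is 1.1 kcal/mol, that range's farthest reach from its median, which covers at least four in five of the counted steps; a margin here is on the correction alone, not on the reaction energy's own accuracy. This step by the count of molecules: -22.8 kcal/mol unchanged, against -19.7 kcal/mol from the calculation, a gap of 3.1 kcal/mol, outside the count's margin of 3.0 kcal/mol. The class's rule yields -22.8 kcal/mol plus 4.0 kcal/mol, that is -18.8 kcal/mol, and leaves 0.9 kcal/mol to the computed -19.7 kcal/mol: inside the class's margin of 1.1 kcal/mol; on this step the class's rule is the closer of the two. For steps of this kind the more reliable ωB97M-V/def2-TZVP puts the electronic reaction energy about 8 kcal/mol lower than B3LYP-D3(BJ)/def2-SVP does, which would make it about -31 kcal/mol for this step.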